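In `[CH:4]#[N+:5][CH2-:7].C[C:2]#[C:1]c1ccccn1>>C[C:2]1=[C:1](c2ccccn2)[CH2:7][N:5]=[CH:4]1` the bonds to be made are C4-C2 and C7-C1, and none has to be broken. One partner, `[CH:4]#[N+:5][CH2-:7]`, is a chain of three heavy atoms: C4 carries one hydrogen and a triple bond to N5, N5 carries the formal positive charge, and C7 is a methylene end with the formal negative charge. The other partner, `C[C:2]#[C:1]c1ccccn1`, is an alkyne whose triple bond runs between C2 and C1. The product, `CC1=C(c2ccccn2)CN=C1`, is a neutral five-membered ring with one nitrogen in it.

As drawn, from left to right, this step is a 1,3-dipolar cycloaddition of a nitrile ylide to an alkyne.

The atoms C4 and C7 are the two ends of the chain, with N5 standing between them, and C2 and C1 are the two ends of the alkyne unit. C4 is joined to C2 and C7 is joined to C1, so a ring closes, and its members in order are C2, C1, C7, N5 and C4. As drawn, C2-C1 goes from a triple bond to a double bond, and this is the carbon-carbon double bond of the product ring. The nitrogen is triple-bonded to C4 on the left of the arrow and double-bonded to C4 on the right. The formal charges on N5 and C7 are gone in the product, where every atom is drawn neutral.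

Now the groups at the reacting atoms. C2 carries a methyl group. C1 carries a pyridine ring, attached through the ring carbon next to the pyridine nitrogen. The alkyne is therefore internal, with no hydrogen on either of its two reacting carbons. C4 carries nothing besides its one hydrogen and C7 nothing besides its two hydrogens, so every substituent other than hydrogen at the reacting atoms stands on the alkyne. The new bonds pair the hydrogen-bearing end C4 with the methyl-bearing C2, and the methylene end C7 with the pyridine-bearing C1. In the product the methyl group and the pyridine ring stand on neighbouring ring carbons, joined by the C2-C1 double bond, and C7 stands in the ring between N5 and C1.

How far a bond has come means the share that it has made of its change in Wiberg bond order between the path's two ends; energies are electronic, at B3LYP-D3(BJ)/def2-SVP, in the gas phase, counted from the complex of the two partners. The barrier comes to 13.8 kcal/mol, the reaction energy to -84.8 kcal/mol. At the saddle point C4-C2 measures 2.40 Å (bond order 0.23) and C7-C1 measures 2.47 Å (bond order 0.18).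

At the saddle point the two forming bonds have come 19% of their way on the mean; its class, 207 steps computed alike, has a median of 19%, with eight of ten from 16% to 20%: this step lies at that median. Of these steps the half with a reaction energy of -86.8 kcal/mol or under has its saddle points at a median of 18%, the other half at 19%: within a point of each other: in this class the two halves do not part; this step is of the less downhill half. Three classes computed alike, in the order of their median reaction energies, each with that median and with the median of how far the bonds have come at its saddle points: this step's class, 207 steps: -86.8 kcal/mol, 19%; an uncatalysed four-centre hydrosilylation of an imine, 48 steps: -28.6 kcal/mol, 46%; a selenoxide syn elimination, 78 steps: -6.5 kcal/mol, 46%. On a next step of this step's class allow for 3 points to either side of the class's median: eight of ten or more of its steps lie within that.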